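`c1coc(-[c:9]2cc[c:1]([O:6][CH2:10][CH:8]=[CH2:4])[cH:2][cH:5]2)c1`

What is the barrier of this step, and how does its value depend on the kind of energy, the level and the medium? In the reactant, O6 links C1 of the benzene ring to the allyl group through C10, and the allyl chain runs on through C8 to C4. C2, the ring carbon next to C1, carries only hydrogen, and the furyl group sits on C9, para to C1. The step as drawn is `c1coc(-[c:9]2cc[c:1]([O:6][CH2:10][CH:8]=[CH2:4])[cH:2][cH:5]2)c1>>C1=C[C:9](c2ccco2)=[CH:5][C@H:2]([CH2:4][CH:8]=[CH2:10])[C:1]1=[O:6]`. The step drawn here, read from left to right, is a Claisen-type [3,3]-sigmatropic rearrangement of an allyl vinyl or allyl aryl ether, sulfide or amine. C2-C4 forms and O6-C10 breaks. C1-O6 rises to a double bond, C10-C8 rises to a double bond and C8-C4 drops to a single bond. At the saddle point O6, C1, C2, C4, C8 and C10 form a six-membered ring in the boat form.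

The forecaster reasoned that the barrier must pay for the aromatic ring given up in the transition state. The forecaster argued that the boat should cost extra through eclipsing and contact between C8 and the ring. It reasoned that the furyl group on C9 would lower barrier and reaction energy only slightly because it conjugates in both reactant and product. The forecaster expected the product to lie above the reactant because a carbonyl and a new carbon-carbon bond should repay the lost aromatic stabilization only in part.

For the height of the climb, here the level is ωB97M-V/def2-TZVP//B3LYP-D3(BJ)/def2-SVP in the gas phase, energies are told in electronic energy and a barrier is measured from the reactant at its lowest located minimum, save where something else is named. The calculation places the saddle point at a barrier of 44.9 kcal/mol in electronic energy above the reactant at its lowest located minimum at ωB97M-V/def2-TZVP//B3LYP-D3(BJ)/def2-SVP in the gas phase. On that barrier, the blind forecast of 37.0 kcal/mol for the barrier in electronic energy above the reactant at its lowest located minimum at ωB97M-V/def2-TZVP//B3LYP-D3(BJ)/def2-SVP in the gas phase was 7.9 kcal/mol too low.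

The kinds of energy come first. Next comes a barrier of 43.0 kcal/mol in electronic energy with zero-point energy above the reactant at its lowest located minimum at ωB97M-V/def2-TZVP//B3LYP-D3(BJ)/def2-SVP in the gas phase. Enthalpy brings a barrier of 42.9 kcal/mol in enthalpy above the reactant at its lowest located minimum at ωB97M-V/def2-TZVP//B3LYP-D3(BJ)/def2-SVP in the gas phase. The treatment of low modes after Grimme gives each vibration an entropy between that of a harmonic oscillator and that of a free rotor, the closer to the rotor the softer the vibration, while zero-point energy and enthalpy stay harmonic. That treatment gives a barrier of 43.4 kcal/mol in free energy (low modes after Grimme, 1 M) above the reactant at its lowest located minimum at ωB97M-V/def2-TZVP//B3LYP-D3(BJ)/def2-SVP in the gas phase.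

The level of theory comes second. One set of structures, the saddle point and the minima on both sides as optimised at B3LYP-D3(BJ)/def2-SVP, gives a barrier in electronic energy above the reactant at its lowest located minimum in the gas phase of 37.4 kcal/mol at B3LYP-D3(BJ)/def2-SVP, 35.0 kcal/mol at B3LYP-D3(BJ)/def2-TZVP, 44.8 kcal/mol at M06-2X/6-311+G(d,p), 42.7 kcal/mol at ωB97X-D/6-311+G(d,p) and 44.9 kcal/mol at ωB97M-V/def2-TZVP.

A continuum medium comes third. At B3LYP-D3(BJ)/def2-SVP, in electronic energy, a conductor-like polarizable continuum model of acetonitrile in place of the gas phase lowers the barrier, counted from the reactant at its lowest located minimum, by 2.0 kcal/mol.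

The last question is where the step leads. The step has a 9.2 kcal/mol reaction energy in electronic energy between the reactant and the product, each at its lowest located minimum at ωB97M-V/def2-TZVP//B3LYP-D3(BJ)/def2-SVP in the gas phase. The blind forecast of 6.0 kcal/mol for the reaction energy in electronic energy between the reactant and the product, each at its lowest located minimum at ωB97M-V/def2-TZVP//B3LYP-D3(BJ)/def2-SVP in the gas phase was 3.2 kcal/mol too low. The path has a 10.2 kcal/mol reaction energy in electronic energy between the minima at the two ends of the path at ωB97M-V/def2-TZVP//B3LYP-D3(BJ)/def2-SVP in the gas phase.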